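Start with what sits at the reacting atoms in `COC(=O)[N-:7]/[N+:8](C)=[N:4]/C.c1coc([C:5]#[CH:1])n1>>COC(=O)[N:7]1[N:8](C)[N:4](C)[C:5](c2ncco2)=[CH:1]1`. As drawn, from left to right, this step is a 1,3-dipolar cycloaddition of an azimine to an alkyne.

In the azimine `C/[N:4]=[N+:8](\C)[N-:7]C(=O)OC` the chain of three nitrogens runs N7, N8, N4. N7 is one end: it carries the formal negative charge and a methoxycarbonyl group, so its neighbour outside the chain is a carbonyl carbon with a methoxy group on it. N8 is the middle atom, with the formal positive charge and a methyl group. N4 is the other end, doubly bonded to N8 and carrying a methyl group of its own. Note to self: the two ends differ, a carbonyl group on one and a methyl group on the other.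

The alkyne `[CH:1]#[C:5]c1ncco1` brings two reacting carbons. C5 is the internal alkyne carbon, bonded to the oxazole ring at the ring carbon that stands between the ring oxygen and the ring nitrogen. C1 is the terminal alkyne carbon and bears a hydrogen.

The pairing as drawn is N4 with C5 and N7 with C1. So the end with the methyl group meets the carbon with the oxazole ring, and the end with the carbonyl group meets the carbon with the hydrogen. Two bonds form, N4-C5 and N7-C1. N4-N8 drops to a single bond, and C5-C1 drops to a double bond.

What is new in `COC(=O)[N:7]1[CH:1]=[C:5](c2ncco2)[N:4](C)[N:8]1C` is a five-membered ring of three nitrogens and two carbons, and the formal charges of the azimine are gone. N7 keeps the methoxycarbonyl group, N8 and N4 their methyl groups, C5 the oxazole ring and C1 its hydrogen.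

Electronic energies in the gas phase, barriers from the complex of the two partners; both levels on geometries from B3LYP-D3(BJ)/def2-SVP. The two molecules first bind to a complex that lies 12.5 kcal/mol below them at B3LYP-D3(BJ)/def2-SVP; from the separated molecules the saddle point stands at 0.5 kcal/mol: the barriers here count from the complex, where the climb starts. The depth of the complex is no sharp number here: in a double-zeta basis close partners borrow each other's basis functions, and that lowers both the complex and the transition state by a few kcal/mol against the separated molecules. 13.0 kcal/mol at B3LYP-D3(BJ)/def2-SVP, 15.7 kcal/mol at B3LYP-D3(BJ)/def2-TZVP: this step's barrier moves by +2.7 kcal/mol between the two. Its class, 304 steps computed alike, has a median of +2.2 kcal/mol for that change, with eight of ten from +1.6 kcal/mol to +2.8 kcal/mol: this step lies inside that span. What to allow for on a next step of this class computed alike: 0.6 kcal/mol around the barrier at B3LYP-D3(BJ)/def2-SVP with the class's median added, as in eight of ten or more of these steps. For this step the sum is 15.2 kcal/mol and the barrier at B3LYP-D3(BJ)/def2-TZVP 15.7 kcal/mol: 0.5 kcal/mol apart, within the allowance; taken as it is, the barrier at B3LYP-D3(BJ)/def2-SVP misses that at B3LYP-D3(BJ)/def2-TZVP by 2.7 kcal/mol; this step is itself among the 304 steps counted.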